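The reactant `C[C@H:3]1[CH2:4][CH2:9][C:5]1=O` is a ring of four carbon atoms as drawn. C5 is the carbonyl carbon and carries the oxygen atom; on one side it is bonded to C3, which bears a methyl group and one hydrogen atom, and on the other side to the methylene carbon C9. The second methylene carbon, C4, links C9 back to C3. With labels the step is `C[C@@H:3]1[C:5](=O)[CH2:9][CH2:4]1>>C[CH:3]=[CH2:4].O=[C:5]=[CH2:9]`. The products are the alkene `[CH2:4]=[CH:3]C`, made of the methyl group, C3 and C4, and the cumulated carbonyl fragment `[CH2:9]=[C:5]=O`, made of the oxygen atom, C5 and C9.

Two ring bonds on opposite sides of the ring are given up: C3-C5 breaks and C4-C9 breaks. The two ring bonds that remain stay within one product each: C3-C4 rises to a double bond, and C9-C5 rises to a double bond. At the saddle point the reacting atoms C3, C5, C9 and C4 form a ring of four atoms. The saddle point and the minima on both sides of it were optimised at B3LYP-D3(BJ)/def2-SVP in the gas phase; every other level enters as a single-point energy on those structures.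

Two questions are open. How high is the barrier of this cleavage, and what does each of the levels make of it? A convention comes before any energy: unless something else is named, an energy here is an electronic energy at B3LYP-D3(BJ)/def2-SVP in the gas phase, and a barrier is counted from the minimum at the reactant end of the path.

For the climb from the ketone to the saddle point, keeping the structures of the saddle point and of the minima on both sides as B3LYP-D3(BJ)/def2-SVP gave them, the barrier in electronic energy above the minimum at the reactant end of the path in the gas phase is 52.2 kcal/mol at B3LYP-D3(BJ)/def2-SVP, 54.3 kcal/mol at M06-2X/def2-TZVP and 56.4 kcal/mol at ωB97M-V/def2-TZVP.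

The energy balance of the step is the next quantity. At the geometry's own level the calculation finds a 23.6 kcal/mol reaction energy in electronic energy between the minima at the two ends of the path at B3LYP-D3(BJ)/def2-SVP in the gas phase. The first single-point level yields a 21.8 kcal/mol reaction energy in electronic energy between the minima at the two ends of the path at M06-2X/def2-TZVP//B3LYP-D3(BJ)/def2-SVP in the gas phase. The second single-point level yields a 23.9 kcal/mol reaction energy in electronic energy between the minima at the two ends of the path at ωB97M-V/def2-TZVP//B3LYP-D3(BJ)/def2-SVP in the gas phase.

How far does each barrier stand from that of the geometry's own level? For the first of the two, set against B3LYP-D3(BJ)/def2-SVP, M06-2X/def2-TZVP//B3LYP-D3(BJ)/def2-SVP raises the barrier, counted from the minimum at the reactant end of the path, by 2.0 kcal/mol, both in electronic energy in the gas phase. For the second, set against B3LYP-D3(BJ)/def2-SVP, ωB97M-V/def2-TZVP//B3LYP-D3(BJ)/def2-SVP raises the barrier, counted from the minimum at the reactant end of the path, by 4.2 kcal/mol, both in electronic energy in the gas phase.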